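A: Begin with what the forecaster could see: the reactant `O=C1C[CH2:1][C@@H:5]1[OH:4]`, the product `O=C(C[CH3:1])[CH:5]=[O:4]`, and which bonds change. No energy and no geometry from any calculation was in view.

B: Read the drawing for me.

A: The reactant is a four-membered carbon ring that carries a ketone group. C5 sits next to that ketone and bears the hydroxyl group, O4 with H4. C1 is the ring methylene on the other side of C5. C5-C1 breaks, O4-H4 breaks, C1-H4 forms. C5 ends as an aldehyde carbon and C1 as a methyl group at the end of an open chain.

B: And the reacting atoms?

A: O4, H4, C1 and C5 close a ring of four atoms at the transition state.

B: How did the forecaster get from there to a barrier?

A: The forecaster reasoned that a hydrogen shift through so small a ring should be costly, since the hydrogen would have to bridge two atoms that are themselves moving apart. It reasoned that opening the small carbon ring should take something off that cost. The forecaster thought that C1 would get no stabilisation as the receiving end, so the barrier was expected to stay above those of six-centre shifts.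

B: And the geometry?

A: The forecaster expected C5-C1 to be stretched beyond a single bond yet not severed, because the hydrogen would still need to reach C1. O4-H4 should be elongated, with the hydrogen expected roughly midway. With the ring bond giving way and the hydrogen only partway across, the forecaster concluded that the transition state would be central.

B: Then the optimised saddle point. Where does the ring bond stand?

A: The bond starts from a C5-C1 distance of 1.57 Å at the reactant end of the path, and the saddle point has a C5-C1 distance of 1.96 Å at the transition state. The forecast of 2.10 Å for C5-C1 came out 0.14 Å too long, which counts as a hit.

B: The hydroxyl bond?

A: Here the starting value is an O4-H4 distance of 0.97 Å at the reactant end of the path, and the saddle point shows an O4-H4 distance of 1.33 Å at the transition state. On this length, the forecast of 1.30 Å for O4-H4 came out 0.03 Å too short, which counts as a hit.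

B: How close is H4 to its new partner?

A: The calculation finds a C1-H4 distance of 1.50 Å, to be set beside a C1-H4 distance of 1.10 Å at the product end of the path.

B: Lengths are one gauge. What about bond orders?

A: A word on terms: by bond order is meant the Wiberg bond order in the IAO basis, by charge the IAO charge, at B3LYP-D3(BJ)/def2-SVP. For the three bonds in turn, O4-H4 has made 71% of its change in bond order at the transition state, C5-C1 has made 52% of its change in bond order, and C1-H4 has made 23% of its change in bond order.

B: And averaged?

A: On average the three forming and breaking bonds stand at 49% of their change in bond order. As to the place of the saddle point on the path, the blind forecast that the transition state would be central holds: this is a central transition state.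

B: Does the path have any stop along the way?

A: The path has a single stage.

B: Now the energies. On what footing?

A: The convention is this: what follows is electronic energy at M06-2X/def2-TZVP on geometries from B3LYP-D3(BJ)/def2-SVP in the gas phase wherever nothing else is named, with each barrier counted from the minimum at the reactant end of the path. The two ends of the path are linked by a reaction energy in electronic energy between the minima at the two ends of the path at M06-2X/def2-TZVP//B3LYP-D3(BJ)/def2-SVP in the gas phase that comes to -8.5 kcal/mol.

B: How high is the climb?

A: Two other levels come in before the reference one: the computed values are a 79.6 kcal/mol barrier in electronic energy above the minimum at the reactant end of the path at B3LYP-D3(BJ)/def2-SVP in the gas phase and an 81.5 kcal/mol barrier in electronic energy above the minimum at the reactant end of the path at ωB97M-V/def2-TZVP//B3LYP-D3(BJ)/def2-SVP in the gas phase. The reference level has an 82.1 kcal/mol barrier in electronic energy above the minimum at the reactant end of the path at M06-2X/def2-TZVP//B3LYP-D3(BJ)/def2-SVP in the gas phase.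

B: And against that value?

A: The blind forecast of 58.0 kcal/mol for the barrier in electronic energy above the minimum at the reactant end of the path at M06-2X/def2-TZVP//B3LYP-D3(BJ)/def2-SVP in the gas phase came out 24.1 kcal/mol too low.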